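Look at what hangs on the reacting atoms in `c1coc(/[C:5](=[CH:4]\COC[CH:7]=[CH2:9])[CH:2]=[CH2:8])c1>>c1coc([C:5]2=[CH:2][CH2:8][CH2:9][C@H:7]3COC[C@@H:4]32)c1`. C5 carries a furan ring and also the vinyl group of C2 and C8. C4, doubly bonded to C5, carries a chain: a methylene, an oxygen, a second methylene, and then C7, which is doubly bonded to the methylene end C9. So C8, C2, C5 and C4 make up the diene, and the chain ties it to the alkene of C7 and C9. The furan ring sits on an inner carbon of that diene.

Two bonds form, C4-C7 and C8-C9. C5-C2 rises to a double bond. Each of C4-C5, C2-C8 and C7-C9 drops to a single bond. The product as drawn has a new six-membered carbon ring, fused to a five-membered ring that holds the oxygen, and the furan ring is still on C5.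

As drawn, from left to right, this step is an intramolecular Diels-Alder reaction.

The saddle point and the minima on both sides were optimised at B3LYP-D3(BJ)/def2-SVP, and the other levels are single points on those geometries. The saddle point found there has a trans ring fusion. For anyone planning this closure, the questions are plain. How high is the barrier? What does a change of level do to that number, and what does it do to the reaction energy?

Here the level is B3LYP-D3(BJ)/def2-SVP in the gas phase, energies are told in electronic energy and a barrier is measured from the reactant at its lowest located minimum, save where something else is named. Two other levels stand beside this one. Going from B3LYP-D3(BJ)/def2-SVP to ωB97X-D/def2-SVP//B3LYP-D3(BJ)/def2-SVP, in electronic energy in the gas phase, raises the barrier, counted from the reactant at its lowest located minimum, by 3.7 kcal/mol. Then comes the second of them: going from B3LYP-D3(BJ)/def2-SVP to ωB97X-D/6-311+G(d,p)//B3LYP-D3(BJ)/def2-SVP, in electronic energy in the gas phase, raises the barrier, counted from the reactant at its lowest located minimum, by 5.7 kcal/mol.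

Those are the shifts, and now come the barriers themselves. The optimised saddle point carries a 20.0 kcal/mol barrier in electronic energy above the reactant at its lowest located minimum at B3LYP-D3(BJ)/def2-SVP in the gas phase. The next single point gives it a 23.7 kcal/mol barrier in electronic energy above the reactant at its lowest located minimum at ωB97X-D/def2-SVP//B3LYP-D3(BJ)/def2-SVP in the gas phase. The last one gives it a 25.7 kcal/mol barrier in electronic energy above the reactant at its lowest located minimum at ωB97X-D/6-311+G(d,p)//B3LYP-D3(BJ)/def2-SVP in the gas phase.

Now the whole step, from open chain to fused rings. The calculation gives a reaction energy of -37.3 kcal/mol in electronic energy between the reactant and the product, each at its lowest located minimum at B3LYP-D3(BJ)/def2-SVP in the gas phase. Next in line stands a reaction energy of -45.2 kcal/mol in electronic energy between the reactant and the product, each at its lowest located minimum at ωB97X-D/def2-SVP//B3LYP-D3(BJ)/def2-SVP in the gas phase. The last entry is a reaction energy of -39.9 kcal/mol in electronic energy between the reactant and the product, each at its lowest located minimum at ωB97X-D/6-311+G(d,p)//B3LYP-D3(BJ)/def2-SVP in the gas phase.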